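The drawing comes first, since nothing else here can be taken on trust: `CC[C:8](=[CH2:5])[CH2:1][O:4][C:3](SC)=[S:7]>>CC[C:8]([CH2:5][S:7][C:3](SC)=[O:4])=[CH2:1]`. An ethyl group sits on C8, and C8 joins the methylene end C5 to the methylene carbon C1. C1 is bonded to O4, and C3 carries O4, S7 and a methylthio group. The step drawn here, read from left to right, is a concerted [3,3] rearrangement of an O-allylic thiono compound to the S-allylic thiolo compound. S7-C5 forms and O4-C1 breaks. C3-O4 rises to a double bond, and S7-C3 drops to a single bond. C1-C8 rises to a double bond, and C8-C5 drops to a single bond. The reacting atoms C1, O4, C3, S7, C5 and C8 form a ring of six atoms at the transition state, and that ring is a boat.

The forecaster reasoned that trading a carbon-sulfur double bond for a carbon-oxygen double bond should release energy. It concluded that the transition state should be early. The forecaster reasoned that large, soft sulfur would start to bond at a long distance. The forecaster argued that the methylthio group on C3 should add polarization. It expected O4-C1 to resist stretching as a short, strong bond, so S7-C5 should change before O4-C1. The forecaster assumed a single transition state and no intermediate, so the path should run in one stage. The boat should cost more than a chair. The forecaster reasoned that this penalty should go on top of its estimate for a chair.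

All of that needs testing. In what follows, the level is B3LYP-D3(BJ)/def2-SVP in the gas phase and the energies are given in electronic energy, unless something else is named; a barrier is counted from the minimum at the reactant end of the path. Further, the charges are IAO charges and the bond orders are of Wiberg's kind, in the IAO basis.

How long are S7-C5 and O4-C1 near the start of the stretch? At 1% of the stretch of the path in which the bonds change the electronic energy at B3LYP-D3(BJ)/def2-SVP in the gas phase is 15.0 kcal/mol above the minimum at the reactant end of the path, with S7-C5 at 2.84 Å (bond order 0.04), O4-C1 at 1.50 Å (0.84). Where does the transition state lie? The transition state comes at 36% of the stretch of the path in which the bonds change. What do S7-C5 and O4-C1 look like at that point? At 36% of the stretch of the path in which the bonds change the electronic energy at B3LYP-D3(BJ)/def2-SVP in the gas phase is 26.5 kcal/mol above the minimum at the reactant end of the path, with S7-C5 at 2.60 Å (bond order 0.28), O4-C1 at 1.93 Å (0.40). The blind forecast that the transition state would be early does not hold: judged by how far the bond changes have come at the transition state, 42% on average (under 40% early, over 60% late), the transition state is central; the per cent of the stretch says where it lies on the way, which is another measure.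

How high is the saddle point? With the second functional, the calculation gives a barrier in electronic energy above the minimum at the reactant end of the path at ωB97M-V/def2-TZVP//B3LYP-D3(BJ)/def2-SVP in the gas phase that comes to 32.1 kcal/mol. Beside it stands a barrier in electronic energy above the minimum at the reactant end of the path at B3LYP-D3(BJ)/def2-SVP in the gas phase that comes to 26.5 kcal/mol. The blind forecast of 30.0 kcal/mol for the barrier in electronic energy above the minimum at the reactant end of the path at B3LYP-D3(BJ)/def2-SVP in the gas phase came out 3.5 kcal/mol too high.

Do S7-C5 and O4-C1 change together, or does one go ahead of the other? The blind forecast that S7-C5 would change before O4-C1 along the path does not hold: along the path O4-C1 changes before S7-C5. In the calculation, O4-C1 reaches half of its change at 33% of the stretch of the path in which the bonds change. Then S7-C5 reaches half of its change at 52% of that stretch. And does anything interrupt the path? The blind forecast that the path would run in one stage holds: the path runs in one stage.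

What of S7-C5 and O4-C1 beyond the saddle point? At 50% of the stretch of the path in which the bonds change the electronic energy at B3LYP-D3(BJ)/def2-SVP in the gas phase is 24.8 kcal/mol above the minimum at the reactant end of the path, with S7-C5 at 2.49 Å (bond order 0.46), O4-C1 at 2.09 Å (0.22). At 50% of that stretch the path is not yet at its end: the energy there lies 35.6 kcal/mol above the minimum at the product end of the path. The calculation gives a reaction energy of -10.8 kcal/mol in electronic energy between the minima at the two ends of the path at B3LYP-D3(BJ)/def2-SVP in the gas phase.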